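`COC(=O)O[CH:6]=[CH2:4].N#Cc1cccc([C:5](=[O:10])[O:7][OH:9])c1>>COC(=O)O[C@H:6]1[CH2:4][O:9]1.N#Cc1cccc([C:5]([OH:10])=[O:7])c1`

`CC(=O)O[CH:6]=[CH2:4].N#Cc1cccc([C:5](=[O:10])[O:7][OH:9])c1>>CC(=O)O[C@H:6]1[CH2:4][O:9]1.N#Cc1cccc([C:5]([OH:10])=[O:7])c1`

Each of the two reactions drawn here, read from left to right, is an epoxidation of an alkene by a peracid (the Prilezhaev reaction).

One change separates the two drawings: the group on C6. The methoxycarbonyloxy member has a methoxycarbonyloxy group there and the acetoxy member an acetoxy group. Both groups reach C6 through an oxygen and both contain a carbonyl carbon; that carbon bears a methoxy in the first group and a methyl in the second.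

The alkene of the methoxycarbonyloxy member is vinyl methyl carbonate, and that of the acetoxy member is vinyl acetate. In each, the methylene carbon C4 is double-bonded to C6, which carries one hydrogen and the group. The oxidant is the same peracid in both members: a benzene ring with a cyano group meta to C5. C5 is double-bonded to O10 and single-bonded to O7; O7 is joined to O9, and O9 carries H9.

The drawn changes are the same in both members. C4-O9 and C6-O9 form, O9-O7 breaks, O9-H9 breaks, and H9-O10 forms. C4-C6 drops to a single bond, O7-C5 rises to a double bond, and C5-O10 drops to a single bond.

The varied group therefore sits directly on a reacting atom, C6, and none of its own bonds changes.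

Each alkene becomes an epoxide, a three-membered ring of two carbons and one oxygen, with the group still on its ring carbon. The peracid becomes a cyanobenzoic acid in both members, with the cyano group still meta to C5.

No lower barrier is named where the two lie within 1.0 kcal/mol; both members' barriers are counted from the separated molecules; the barriers are told in electronic energy, all of them at B3LYP-D3(BJ)/def2-SVP; no structure is optimised anew in the solvent model: the geometries are the gas-phase ones.

In the gas phase one finds a barrier of 11.2 kcal/mol for the methoxycarbonyloxy member and of 9.3 kcal/mol for the acetoxy member; the acetoxy member's is the lower by 1.9 kcal/mol.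

For the methoxycarbonyloxy member the barrier in a conductor-like polarizable continuum model of toluene is 10.8 kcal/mol, for the acetoxy member it is 9.4 kcal/mol: the two lie 1.4 kcal/mol apart, and the acetoxy member has the lower barrier.

Set against the gas phase, the conductor-like model of toluene moves the methoxycarbonyloxy member's barrier by -0.4 kcal/mol and the acetoxy member's by +0.1 kcal/mol; the acetoxy member's barrier less the methoxycarbonyloxy member's makes a gap of -1.9 kcal/mol before the change and of -1.4 kcal/mol after, a move of 0.5 kcal/mol.

With 549 pairs of 402 reactions of this class counted, 0.8 kcal/mol is the median size of a barrier's move and 0.3 kcal/mol that of a gap's; eight of ten gaps move by 0.7 kcal/mol or less; counted over the 388 pairs whose gap is called in the gas phase: the same order in the conductor-like model of toluene in 357, the other order in none, too close to call in 31; this pair is one of those counted.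

Turning to a further pair of the class, what the gap is in the gas phase serves as the estimate in the conductor-like model of toluene, and 0.7 kcal/mol is what eight of ten keep within; a barrier by itself moves by 0.8 kcal/mol in the median, at least twice as far as a gap (0.3 kcal/mol); the 0.7 kcal/mol comes from the spread of the gaps' moves and holds nothing of the error of the continuum model.

For this pair the gap's move is 0.5 kcal/mol: within the 0.7 kcal/mol of eight in ten; and the order stands: the lower barrier is the acetoxy member's in the gas phase and in the conductor-like model of toluene.

How often such an estimate holds was counted on some computed cases of the class; for further cases it may hold less often.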